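Question: the allyl vinyl ether `CC(C)(C)/[CH:8]=[CH:3]/[CH2:1][O:4][C:9](C)=[CH2:2]` can rearrange through a six-membered ring of reacting atoms in a chair or in a boat shape; which path has which barrier, and what sets the two transition states apart?

Start with the groups on the reacting atoms. C8 carries a tert-butyl group and is doubly bonded to C3, with the trans arrangement as drawn. C3 is joined to the methylene carbon C1, and C1 is bonded to the oxygen O4. O4 is bonded to C9, which carries a methyl group and a double bond to the methylene end C2. The ring of reacting atoms runs C2, C9, O4, C1, C3, C8. In both paths C2-C8 forms and O4-C1 breaks. C9-O4 rises to a double bond, as does C1-C3. C2-C9 drops to a single bond, and so does C3-C8. The bonds are the same in both paths, and the fork lies in the shape alone. As drawn, the chair path gives `[CH2:1]=[CH:3][C@H:8]([CH2:2][C:9](C)=[O:4])C(C)(C)C` and the boat path gives `[CH2:1]=[CH:3][C@@H:8]([CH2:2][C:9](C)=[O:4])C(C)(C)C`. These are mirror images, and the hand drawn is arbitrary: the reactant is achiral, so each path gives both.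

What would one say from the structures alone? The forecaster reasoned that an open-chain array of this kind would be staggered in the chair and eclipsed in the boat. It thought that the trans alkene would let the tert-butyl group take a pseudo-equatorial place in the chair. In the boat the forecaster pictured that group pressed toward the enol ether part, with the methyl on C9 expected to add to the contact. The forecaster judged that nothing in the structure would push toward the boat. The forecaster expected that the chair path would have the lower barrier, and it thought that the two substituents should make the usual gap somewhat wider.

For what comes next, energies are given in electronic energy at ωB97M-V/def2-TZVP//B3LYP-D3(BJ)/def2-SVP in the gas phase, unless something else is named, and a barrier is counted from the reactant at its lowest located minimum. On the order of the two barriers, the blind forecast that the chair path would have the lower barrier holds: the barrier in electronic energy above the reactant at its lowest located minimum at ωB97M-V/def2-TZVP//B3LYP-D3(BJ)/def2-SVP in the gas phase on the chair path, 33.5 kcal/mol, is lower than that on the boat path, 35.9 kcal/mol. As for the size of the separation, the blind forecast of 5.0 kcal/mol for the gap by which the chair path would lie below the other, both barriers taken in electronic energy above the reactant at its lowest located minimum at ωB97M-V/def2-TZVP//B3LYP-D3(BJ)/def2-SVP in the gas phase, came out 2.6 kcal/mol too large.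

Stated directly, the barrier in electronic energy above the reactant at its lowest located minimum at ωB97M-V/def2-TZVP//B3LYP-D3(BJ)/def2-SVP in the gas phase of the chair path lies 2.4 kcal/mol below that of the boat path. By this count the chair path is favoured over the boat path, of the paths computed. The drawn products are mirror forms at C8, and the reaction energy in electronic energy between the separate, relaxed molecules of the two sides at ωB97M-V/def2-TZVP//B3LYP-D3(BJ)/def2-SVP in the gas phase on the boat path, -17.1 kcal/mol, and that on the chair path, -17.1 kcal/mol, are about the same.

Now the geometries at the saddle points. The optimised chair structure has 2.37 Å for C2-C8 and 1.94 Å for O4-C1 at the chair transition state. The boat structure has 2.44 Å for C2-C8 and 1.99 Å for O4-C1 at the boat transition state. To speak of how far each bond has come, bond orders are Wiberg bond orders in the IAO basis and charges are IAO charges, at B3LYP-D3(BJ)/def2-SVP. On that measure, at the chair transition state, O4-C1 is further along than C2-C8, and likewise O4-C1 is further along than C2-C8 at the boat transition state. In position along the path, the transition state is central in both paths. In the charges, the two paths are about the same in the charge on C2, the charge on O4, the charge on C1 and the charge on C8, all at the transition state. The lengths are where the two differ: O4-C1 at the boat transition state, 1.99 Å, is longer than that bond at the chair transition state, 1.94 Å.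

Does the length of the forming bond go along with the barrier here?

In this pair the lower barrier in electronic energy above the reactant at its lowest located minimum at ωB97M-V/def2-TZVP//B3LYP-D3(BJ)/def2-SVP in the gas phase goes with the shorter C2-C8 distance at the transition state.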